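`NNC(=O)c1n[n:3](-[c:5]2cccc[cH:7]2)[c:4](-[c:10]2[o:1]c3c(Cl)cc(Cl)cc3[c:9]2[CH3:6])[cH:8]1`

We begin at C4-C10, the single bond that ties a pyrazole ring to a benzofuran, and we put the whole molecule on the board.

`NNC(=O)c1n[n:3](-[c:5]2cccc[cH:7]2)[c:4](-[c:10]2[o:1]c3c(Cl)cc(Cl)cc3[c:9]2[CH3:6])[cH:8]1`

On one side we have the five-membered ring with its two adjacent nitrogen atoms, and a hydrazide group on the carbon at the far end of that ring. On the other side we have the furan ring fused to a benzene ring, which carries two chlorine atoms well away from C4-C10. We draw a curved arrow around the bond and say what it stands for. The motion is a turn about the single bond between two aromatic rings, through the point where they lie in one plane.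

Now we circle the four atoms that flank the bond and write down what each one holds. Around C4-C10, N3 bears an aryl ring, C8 bears a hydrogen, C9 bears a methyl group and O1 is bare.

Which atoms have to meet as the two rings swing through? Going through the plane brings N3 past O1 and C8 past C9.

The drawing leaves the rest open, and we list it on the board. How far apart do the ring planes sit at each of the three points? Which contacts mark the tight spots on each side of the turning bond? Does the bond itself respond, and does anything else join in? How tall is the barrier, and do the two minima differ in energy?

We take the shape first. The angle between the two ring planes reads 1° at the transition state, against about 45° in the first minimum and about 45° in the second minimum. The dihedral angle N3-C4-C10-C9 measures 179° at the transition state.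

We stay at the transition state and look along the edge where N3 goes by O1. The nearest approach on that side is C5···O1 at 2.77 Å.

We cross to the edge where C8 goes by C9. The nearest approach on that side is H8···H6 at 2.39 Å.

Next we check the turning bond and the angle at its pyrazole end. C4-C10 keeps the value 1.45 Å from start to end. The angle C8-C4-C10 moves from 130° through 129° at the transition state to 130°.

We add a second arrow to the sketch, at the ring on the nitrogen. N3-C5 turns as well on the way.

Now we set up the energy scale. The medium is the gas phase, the energy electronic, the zero the starting minimum. OrbMol v2, a neural network potential taught on ωB97M-V/def2-TZVPD results, gave the structures and energies; only one starting conformer was followed.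

On that scale the passage carries a 2.0 kcal/mol barrier. The two minima lie 0.1 kcal/mol apart, too little to call one the lower.

We finish by marking the limit of this walk on the board. Only this passage was computed, not the one that brings N3 past C9.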